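The bonds that have to be made and broken carry their atom labels in the reaction as drawn: `C[N:5]1[C:8](=[O:3])[C:9](=[O:6])[CH:2]=[C:7]1c1ccc(-c2ccco2)cc1>>C/[N:5]=[C:7](\c1ccc(-c2ccco2)cc1)[CH:2]=[C:9]=[O:6].[C-:8]#[O+:3]`. The step drawn here, read from left to right, is a loss of carbon monoxide from a pyrrole-2,3-dione to an imidoylketene.

N5-C8 and C8-C9 break, and the right side shows no new bond between atoms that stand apart on the left side. The left side is one molecule, built on a five-membered ring of one nitrogen and four carbons. N5 bears a methyl group and is bonded within the ring to C8 and C7. C8 and C9 are neighbouring carbonyl carbons, with O3 on C8 and O6 on C9. C2 carries one hydrogen and is joined to C9 by a single bond and to C7 by a double bond. C7 bears a benzene ring, and the para position of that ring holds a furan ring, attached through a carbon next to the furan oxygen.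

The right side is two molecules. One is the open chain `C/[N:5]=[C:7](/[CH:2]=[C:9]=[O:6])c1ccc(-c2ccco2)cc1`. In it, N5-C7 rises to a double bond, C2-C7 drops to a single bond, and C9-C2 rises to a double bond. C9 stands between C2 and O6 with a double bond to each, the ketene unit of this product, and N5 has the methyl carbon and C7 as its two neighbours. The other molecule is carbon monoxide, `[C-:8]#[O+:3]`, made up of C8 and O3. C8-O3, drawn double on the left, is drawn triple on the right, with a formal negative charge on C8 and a formal positive charge on O3.

All energies are electronic energies in the gas phase; each reaction energy is taken between the separate, relaxed molecules of the two sides; one set of geometries, optimised at B3LYP-D3(BJ)/def2-SVP, serves both levels. This step's reaction energy reads 42.4 kcal/mol at B3LYP-D3(BJ)/def2-SVP and 31.2 kcal/mol at ωB97M-V/def2-TZVP; the shift is -11.2 kcal/mol. Over 226 counted steps of this class, the median shift is -10.5 kcal/mol and eight of ten fall between -11.2 kcal/mol and -9.6 kcal/mol; among those counted, this step lies at the lower end of that span. On a further step of the class, the reaction energy at ωB97M-V/def2-TZVP is estimated as the one at B3LYP-D3(BJ)/def2-SVP less 10.5 kcal/mol, with a margin of 0.9 kcal/mol, as far as that span reaches from the median; that margin is on the change of level alone. On this step: 42.4 kcal/mol less 10.5 kcal/mol gives 31.9 kcal/mol; at ωB97M-V/def2-TZVP the calculation gives 31.2 kcal/mol, 0.7 kcal/mol away, inside the margin.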